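Where between reactant and product does the saddle point of this step lie? The step as drawn is `CC[C:3](=[CH2:7])[C:2](=[OH+])/[CH:9]=[CH:8]/C(F)(F)F>>CC[C+:3]1[CH2:7][C@@H:8](C(F)(F)F)[CH:9]=[C:2]1O`. As drawn, from left to right, this step is a Nazarov cyclisation.

Start with the reactant. C2 bears the oxygen with its formal positive charge and stands between two carbon-carbon double bonds. On one side, C3 carries an ethyl group and is double-bonded to the methylene end C7. On the other side, C9 is double-bonded to C8, which carries the trifluoromethyl group. The drawn product has a five-membered ring. One bond forms, C7-C8, and none breaks. In the drawing, C7-C3, C9-C8 and the bond from C2 to oxygen each drop to a single bond, and C2-C9 rises to a double bond. The formal positive charge moves from the oxygen to C3, and C2 keeps a hydroxyl group. This leaves several questions open. How long is the new bond at the saddle point? How far have the neighbouring bonds moved by then? Do the two carbons being joined change their charges on the way there?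

Bond orders are Wiberg bond orders in the IAO basis and charges are IAO charges, at B3LYP-D3(BJ)/def2-SVP. The optimised saddle point has C7-C8 at 2.21 Å at the transition state, and the path ends with C7-C8 at 1.54 Å at the product end of the path. In terms of bonding, the saddle point shows a C7-C8 bond order of 0.38 at the transition state, and C7-C8 stands at 36% of its change in bond order. The bonds along the chain can be read at the same point, where the calculation has a C2-C9 bond order of 1.35, a C7-C3 bond order of 1.45 and a C9-C8 bond order of 1.44. For the methylene end, the calculation has C7 with a charge of -0.16 e at the reactant end of the path and C7 with a charge of -0.19 e at the transition state. Its partner appears as C8 with a charge of -0.07 e at the reactant end of the path and C8 with a charge of -0.08 e at the transition state.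

This brings the opening question to its answer: the saddle point is early, and along the path the bonds change in one stage.

What remains is the height of the climb and the place where the step ends. Barriers are counted from the minimum at the reactant end of the path; unless something else is named they are given in enthalpy, in the gas phase, at ωB97M-V/def2-TZVP//B3LYP-D3(BJ)/def2-SVP. The calculation gives a 13.9 kcal/mol barrier in enthalpy above the minimum at the reactant end of the path at ωB97M-V/def2-TZVP//B3LYP-D3(BJ)/def2-SVP in the gas phase. The step closes with a -18.5 kcal/mol reaction energy in enthalpy between the minima at the two ends of the path at ωB97M-V/def2-TZVP//B3LYP-D3(BJ)/def2-SVP in the gas phase.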